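The groups around the reacting atoms can be read off the reaction as drawn, `O=c1c(/[CH:2]=[N:8]\c2ccc(F)cc2)coc2ccc([N+](=O)[O-])cc12.C/[CH:4]=[CH:10]\[N:1]1CCC[C@@H]1[C:5](=O)[OH:6]>>C[C@H:4]([C@H:2](c1coc2ccc([N+](=O)[O-])cc2c1=O)[NH:8]c1ccc(F)cc1)/[CH:10]=[N+:1]1/CCC[C@@H]1[C:5](=O)[O-:6]`. In the substrate, C2 is the imine carbon: it is bonded to a ring carbon beside the ring carbonyl group and double-bonded to N8, which bears the fluorophenyl ring. A nitro group sits on the fused benzene ring. In the propanal proline enamine, C4 bears a methyl group and is double-bonded to C10, and C10 sits on the ring nitrogen N1. The carboxylic acid group stands on the ring carbon next to N1, with H6 on O6. We ran OrbMol v2, a neural network potential.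

Read left to right, it is an addition of a proline enamine to an imine.

Two bonds form, C2-C4 and N8-H6, and H6-O6 breaks. C10-C4 drops to a single bond, C2-N8 drops to a single bond, and N1-C10 rises to a double bond. The product carries a formal positive charge on N1 and a formal negative charge on O6.

How high is the saddle point for these changes? What becomes of that height when the kind of energy changes, and where does the step lead?

For this step, read electronic energy, gas phase, counted from the separated molecules, save where noted. For this saddle point the calculation finds an 8.2 kcal/mol barrier above the separated molecules, in electronic energy. Only one starting conformer was followed. For this class the saddle point is lowered by three tenths of a kcal/mol to match DFT.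

The treatment of low modes after Grimme gives each vibration an entropy between that of a harmonic oscillator and that of a free rotor, closer to the rotor the softer the vibration, while zero-point energy and enthalpy stay harmonic. Free energy comes next, as a 25.4 kcal/mol barrier above the separated molecules, in free energy (Grimme, 1 atm). The barrier, counted from the separated molecules, rises by 17.2 kcal/mol when free energy (Grimme, 1 atm) takes the place of electronic energy. The other standard state yields a 23.5 kcal/mol barrier above the separated molecules, in free energy (Grimme, 1 M). The barrier, counted from the separated molecules, rises by 15.3 kcal/mol when free energy (Grimme, 1 M) takes the place of electronic energy.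

The step has a reaction energy that comes to -3.4 kcal/mol between the minima at the two ends of the path, in electronic energy. The potential's model is ωB97M-V/def2-TZVPD.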